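Notes to self on the hydrogen shift in `C=C1C[N:4](C)[CH2:5]O1`. The ring in which the bonds change has three atoms: N4, C5 and H5. N4 and C5 are already bonded to each other in the reactant, and H5 sits on C5. With labels the reactant is `C=C1C[N:4](C)[CH2:5]O1` and the whole step is `C=C1C[N:4](C)[CH2:5]O1>>C=C1C[N@@H+:4](C)[CH-:5]O1`.

What the drawings say. The reactant is a five-membered ring that holds one oxygen and one nitrogen, with C5 as the methylene carbon between them. N4 carries a methyl group. An exocyclic methylene group hangs on the ring carbon next to the oxygen. In the product `C=C1C[N@@H+:4](C)[CH-:5]O1` the skeleton is untouched. N4 now has four substituents and a formal positive charge, and C5 has one hydrogen fewer and a formal negative charge. So the bookkeeping is short: N4-H5 forms and C5-H5 breaks. Nothing else in the drawing changes.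

Questions to carry along the path. How high is the barrier for moving H5 between two atoms that are direct neighbours? Where in the stretch of bond changes does the transition state lie? Where does each of the two bonds reach its midpoint? Does the path have one stage or several? How high does the energy still stand near the product end?

Conventions, said once: what follows is electronic energy at B3LYP-D3(BJ)/def2-SVP in the gas phase wherever nothing else is named, with each barrier counted from the minimum at the reactant end of the path. Also, bond orders are Wiberg bond orders in the IAO basis.

On the number of stages, the path runs in one stage. That leaves one saddle point to locate, and the transition state lies at 58% of the stretch of the path in which the bonds change. Judged by how far the bond changes have come, the transition state is late.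

The thing to look at there is H5 between its two partners, meaning both distances and both bond orders side by side. In the computed path, at 58% of the stretch of the path in which the bonds change the electronic energy at B3LYP-D3(BJ)/def2-SVP in the gas phase is 80.9 kcal/mol above the minimum at the reactant end of the path, with N4-H5 at 1.15 Å (bond order 0.53), C5-H5 at 1.43 Å (0.34).

Now the midpoints of the two bonds, each taken separately. For the bond to nitrogen, N4-H5 is half changed at 50% of the stretch of the path in which the bonds change. For the bond to carbon, C5-H5 is half changed at 48% of that stretch.

The height of the climb comes next. From the geometry level the calculation gives an 80.9 kcal/mol barrier in electronic energy above the minimum at the reactant end of the path at B3LYP-D3(BJ)/def2-SVP in the gas phase. A single-point check on the same geometries yields an 81.4 kcal/mol barrier in electronic energy above the minimum at the reactant end of the path at ωB97M-V/def2-TZVP//B3LYP-D3(BJ)/def2-SVP in the gas phase.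

Last thing to look at is the product side of the saddle point. The drawn product has a carbon with a formal negative charge right next to a nitrogen with a formal positive charge. What I want to know is where H5 stands relative to C5 and N4 close to the end of the stretch, and what the energy is there. Near the product end, at 90% of the stretch of the path in which the bonds change the electronic energy at B3LYP-D3(BJ)/def2-SVP in the gas phase is 73.9 kcal/mol above the minimum at the reactant end of the path, with N4-H5 at 1.04 Å (bond order 0.78), C5-H5 at 1.72 Å (0.08).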